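In `CC[C@@:7]1(C2CCCC2)[CH2:4][C:6](=O)[O:8]1>>CC[C:7](C1CCCC1)=[CH2:4].O=[C:6]=[O:8]`, C4-C6 and C7-O8 break. The step drawn here, read from left to right, is a loss of carbon dioxide from a beta-lactone ([2+2] cycloreversion to an alkene). The reactant `CC[C@@:7]1(C2CCCC2)[CH2:4][C:6](=O)[O:8]1` contains a four-membered lactone ring. C7, the ring carbon bonded to O8, carries an ethyl group and a cyclopentyl group, and the drawing specifies its configuration. C4 is a methylene carbon lying between C7 and C6. C6 is the carbonyl carbon, bonded to O8 and joined to an exocyclic oxygen by a double bond. The product `[CH2:4]=[C:7](CC)C1CCCC1` is an alkene: C4-C7 rises to a double bond, with C4 as its methylene end. C7 has three neighbours as drawn in this alkene and is no longer a stereocentre. The other product, `O=[C:6]=[O:8]`, is carbon dioxide: O8-C6 rises to a double bond, and C6 bears two doubly bonded oxygens. Barriers are heights above the reactant at its lowest located minimum; every structure stays as optimised in the gas phase; a solvent model changes the energy alone; the barriers told here are electronic energies, all at B3LYP-D3(BJ)/def2-SVP. In the gas phase this step's barrier is 31.9 kcal/mol; in a conductor-like polarizable continuum model of acetonitrile it is 27.7 kcal/mol, and the shift is -4.2 kcal/mol. Taking the 172 counted steps of the class together, the shift of the barrier has -4.1 kcal/mol as its median and -6.8 kcal/mol to -0.6 kcal/mol as the span of eight in ten; this step belongs to those counted and lies within that span. Should a further step of the class come up, its barrier in the gas phase less 4.1 kcal/mol stands for the one in the conductor-like model of acetonitrile; the margin that goes with the estimate is 3.5 kcal/mol, the span's greatest distance from the median; what the margin covers is the shift's spread among the counted steps, not a model's error; the margin of this class is larger than half of its median shift (3.5 kcal/mol against 4.1 kcal/mol): in eight of ten counted steps the barrier shifts the same way, by -6.8 kcal/mol at one end and -0.6 kcal/mol at the other. Carried out on this step, the rule gives 31.9 kcal/mol less 4.1 kcal/mol, that is 27.8 kcal/mol; the barrier computed in the conductor-like model of acetonitrile is 27.7 kcal/mol; the two lie 0.1 kcal/mol apart, inside the margin; the barrier in the gas phase, left as it is, lies 4.2 kcal/mol from the value computed in the conductor-like model of acetonitrile.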